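Student: What happens when a nitrile sulfide with a fluorinated benzene ring meets an alkyne that carries bromine, and how does the path run?

Tutor: Let us take it slowly, and start with what the drawing alone tells us. One partner is `Fc1ccccc1[C:9]#[N+:3][S-:4]`. Here C9 carries a benzene ring, and a fluorine stands on the ring carbon next to the one bonded to C9. C9 is joined by a triple bond to N3, which has a formal plus charge, and N3 is bonded to S4, which has a formal minus charge. The other partner is `Br[C:6]#[CH:1]`. Its triple bond joins C6, which carries the bromine, to C1, which carries a hydrogen. Written as one step, the reaction is `Fc1ccccc1[C:9]#[N+:3][S-:4].Br[C:6]#[CH:1]>>Fc1ccccc1-[c:9]1[n:3][s:4][cH:1][c:6]1Br`. The step drawn here, read from left to right, is a 1,3-dipolar cycloaddition of a nitrile sulfide to an alkyne.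

Now read the right-hand side. Two bonds form, C9-C6 and S4-C1. The alkyne carbon with the bromine is thus bonded to the carbon with the benzene ring, and the alkyne carbon with the hydrogen is bonded to sulfur. C9-N3 and C6-C1 are both drawn triple on the left, and on the right both are bonds of the new ring. The drawn product has a five-membered ring holding one nitrogen, one sulfur and three carbons, with the bromine and the fluorinated benzene ring on neighbouring ring atoms.

For the numbers that come, energies are given in electronic energy at B3LYP-D3(BJ)/def2-SVP in the gas phase, unless something else is named, and a barrier is counted from the complex of the two partners. The bond orders are of Wiberg's kind, in the IAO basis.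

Take the atom pairs C9 and C6, and S4 and C1, and look at how far apart they stand on the path. 1% into the stretch of the path in which the bonds change, the electronic energy at B3LYP-D3(BJ)/def2-SVP in the gas phase stands at 9.9 kcal/mol above the complex of the two partners; C9-C6 is 2.72 Å long (bond order 0.05), S4-C1 is 2.86 Å long (0.08).

Where does the transition state lie? The transition state comes at 23% of the stretch of the path in which the bonds change.

How far have the two forming bonds changed there? The two forming bonds have made 18% of their change in bond order at the transition state, on average: by that measure (under 40% early, over 60% late) it is early; where it lies on the way, in per cent of the stretch, is another measure.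

How high is that barrier? The calculation gives a barrier in electronic energy above the complex of the two partners at B3LYP-D3(BJ)/def2-SVP in the gas phase that comes to 14.4 kcal/mol. Beside it stands a barrier in electronic energy above the complex of the two partners at ωB97M-V/def2-TZVP//B3LYP-D3(BJ)/def2-SVP in the gas phase that comes to 16.4 kcal/mol. In the calculation, the path has a single stage.

Now return to C9-C6 and S4-C1. 49% into the stretch of the path in which the bonds change, the electronic energy at B3LYP-D3(BJ)/def2-SVP in the gas phase stands at 1.1 kcal/mol below the complex of the two partners; C9-C6 is 1.94 Å long (bond order 0.66), S4-C1 is 2.46 Å long (0.63).

The point at 49% of that stretch is not the path's end: its energy stands 74.8 kcal/mol above the minimum at the product end of the path. The path has a reaction energy in electronic energy between the minima at the two ends of the path at B3LYP-D3(BJ)/def2-SVP in the gas phase that comes to -75.9 kcal/mol. On the same geometries the more reliable ωB97M-V/def2-TZVP gives this step a reaction energy of -85.3 kcal/mol.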